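`C[C:7]#[N+:6][N-:3]c1ccccc1.c1csc([C:8]#[CH:5])c1>>C[c:7]1[n:6][n:3](-c2ccccc2)[c:8](-c2cccs2)[cH:5]1`

`C[C:7]#[N+:6][N-:3]c1ccccc1.CCO[C:8]#[CH:5]>>CCO[c:8]1[n:3](-c2ccccc2)[n:6][c:7](C)[cH:5]1`

Read from left to right, both reactions drawn here are of one class: each is a 1,3-dipolar cycloaddition of a nitrile imine to an alkyne.

The single change between the two structures is the group on C8 of the alkyne. In the 2-thienyl member, C8 carries a thiophene ring, joined through the ring carbon next to sulfur; in the ethoxy member, C8 carries an ethoxy group, joined through its oxygen. C8 is itself a reacting atom, the one that receives the new bond from N3, so the varied group sits directly on the reacting framework. The other alkyne carbon, C5, bears one hydrogen in each member, which makes both partners terminal alkynes. The nitrile imine is identical in the two reactions: a methyl group sits on C7, C7 is triple-bonded to the formally positive N6, and N6 is bonded to the formally negative N3, which bears a phenyl ring. Two bonds form, C7-C5 and N3-C8, and no bond breaks. The triple bonds C7-N6 and C5-C8 both end as bonds of the new ring. Each product is a pyrazole, a five-membered aromatic ring made up of C7, N6, N3, C8 and C5. Around this ring, C7 carries the methyl group, N3 the phenyl ring, C5 its hydrogen and C8 the thiophene ring or the ethoxy group.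

Each structure is the one optimised at B3LYP-D3(BJ)/def2-SVP, whatever the level of its energy; electronic energy and the gas phase apply to every barrier here; two barriers that lie 1.0 kcal/mol or less apart count as too close to call; for either member a barrier is the height above the separated molecules. At M06-2X/def2-TZVP, the 2-thienyl member has a barrier of 6.2 kcal/mol and the ethoxy member one of 8.5 kcal/mol: the two lie 2.3 kcal/mol apart, and the 2-thienyl member has the lower barrier. The barriers at ωB97M-V/def2-TZVP are 4.8 kcal/mol for the 2-thienyl member and 6.4 kcal/mol for the ethoxy member, a gap of 1.6 kcal/mol with the 2-thienyl member as the lower. The 2-thienyl member's barrier moves by -1.4 kcal/mol from M06-2X/def2-TZVP to ωB97M-V/def2-TZVP, the ethoxy member's by -2.1 kcal/mol; the gap between the two, counted as the ethoxy member's barrier less the 2-thienyl member's, changes from +2.3 kcal/mol to +1.6 kcal/mol, by 0.7 kcal/mol. Taking the counted pairs of the class together, 97 pairs of 120 reactions, the median size of a barrier's move is 1.6 kcal/mol, that of a gap's move 0.2 kcal/mol; 0.6 kcal/mol or less is the move of eight gaps in ten; 60 of the pairs have a gap that is called at M06-2X/def2-TZVP: at ωB97M-V/def2-TZVP the order is kept in 56 of these, turned round in none and too close to call in 4; this pair is one of those counted. If a further pair of this class is in question, take the gap at M06-2X/def2-TZVP as the estimate of the gap at ωB97M-V/def2-TZVP, usually to within 0.6 kcal/mol; against a gap's 0.2 kcal/mol, a barrier's own median move is 1.6 kcal/mol: twice as much or more; none of these numbers says how accurate either level is. The gap of this pair moves by 0.7 kcal/mol, which lies beyond the 0.6 kcal/mol that covers eight cases of ten; the order of the two holds, with the 2-thienyl member the lower at M06-2X/def2-TZVP as at ωB97M-V/def2-TZVP.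

How often such an estimate holds was counted on some computed cases of the class; for further cases it may hold less often.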